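`O=C1CC[N+:4](=[CH2:2])[N-:7]1.COC(=O)O[CH:6]=[CH2:9]`

C2-C9 and N7-C6 are the two bonds to be made in `O=C1CC[N+:4](=[CH2:2])[N-:7]1.COC(=O)O[CH:6]=[CH2:9]>>COC(=O)O[C@@H:6]1[N:7]2C(=O)CC[N:4]2[CH2:2][CH2:9]1`. On the way, C2-N4 drops to a single bond, and C9-C6 drops to a single bond. The step drawn here, read from left to right, is a 1,3-dipolar cycloaddition of an azomethine imine to an alkene.

Reading the drawing as a bench chemist, I start with the left-hand molecule, which is built on a five-membered ring. That ring holds N4 and N7 side by side, and N7 is also bonded to the ring's carbonyl carbon. N4 carries the formal plus charge and the methylene carbon C2, joined by a double bond. N7 carries the formal minus charge. In the alkene, C6 bears the oxygen of the methoxycarbonyloxy group, and C9 is the methylene end. Now the right-hand side of the drawing. C2 is joined to N4 and C9, while C6 is joined to N7, C9 and that same oxygen. The product has two five-membered rings that share a nitrogen-nitrogen bond, and it carries no formal charges. The methoxycarbonyloxy group and the ring carbonyl are drawn alike on both sides.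

Before any number, the yardstick: here the level is B3LYP-D3(BJ)/def2-SVP in the gas phase, energies are told in electronic energy and a barrier is measured from the complex of the two partners, save where something else is named. The path computed for this step runs through the exo saddle point, though the endo one is lower in energy. For the bonds, charges are IAO charges and bond orders are Wiberg bond orders in the IAO basis.

The two pairs of atoms to watch are C2 with C9 and N7 with C6. In the calculation, 2% of the way along the stretch of the path in which the bonds change, the electronic energy at B3LYP-D3(BJ)/def2-SVP in the gas phase lies 5.0 kcal/mol above the complex of the two partners; C2-C9 measures 2.74 Å (bond order 0.06), N7-C6 measures 2.63 Å (0.05).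

Where does the transition state lie? The transition state is reached at 42% of the stretch of the path in which the bonds change. How far have the bond changes come there? Judged by how far the bond changes have come at the transition state, 34% on average (under 40% early, over 60% late), the transition state is early; the per cent of the stretch says where it lies on the way, which is another measure.

How high is the barrier? The calculation gives a barrier of 13.8 kcal/mol above the complex of the two partners, in electronic energy at B3LYP-D3(BJ)/def2-SVP in the gas phase. A second method gives a barrier of 17.5 kcal/mol above the complex of the two partners, in electronic energy at ωB97M-V/def2-TZVP//B3LYP-D3(BJ)/def2-SVP in the gas phase.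

The path runs in one stage.

Back to C2-C9 and N7-C6, the two bonds that the product needs. Next in the calculation, 75% of the way along the stretch of the path in which the bonds change, the electronic energy at B3LYP-D3(BJ)/def2-SVP in the gas phase lies 5.1 kcal/mol below the complex of the two partners; C2-C9 measures 1.62 Å (bond order 0.92), N7-C6 measures 1.93 Å (0.64).

From the point at 75% of that stretch the energy has 25.6 kcal/mol yet to fall to the minimum at the product end of the path. The step has a reaction energy that comes to -30.7 kcal/mol between the minima at the two ends of the path, in electronic energy at B3LYP-D3(BJ)/def2-SVP in the gas phase.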